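`CC(=O)[C:4]([CH:5]=[CH2:1])=[CH2:2].COC(=O)C[CH:6]=[O:3]`

Start with the ring of six reacting atoms at the saddle point: C1, C5, C4, C2, C6 and O3. Where do those atoms come from? Here is the step as drawn: `CC(=O)[C:4]([CH:5]=[CH2:1])=[CH2:2].COC(=O)C[CH:6]=[O:3]>>COC(=O)C[C@H:6]1[CH2:2][C:4](C(C)=O)=[CH:5][CH2:1][O:3]1`. 

The step drawn here, read from left to right, is a hetero-Diels-Alder reaction of a diene with a heterodienophile.

Read the left side with me. In the first molecule, C2 and C1 are the two methylene ends of a chain of four carbons, C2, C4, C5, C1, and C4 carries the acetyl group. In the second molecule, C6 is the aldehyde carbon, double-bonded to O3, and it carries a methylene with the ester group. Which bonds must change? C2-C6 forms and C1-O3 forms, so a six-membered ring closes in the product. C4-C5 rises to a double bond, while C2-C4, C5-C1 and C6-O3 each drop to a single bond.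

That saddle point and the minima on both sides were optimised at B3LYP-D3(BJ)/def2-SVP, and every other level in this lesson is a single point on those geometries. How high is the barrier at each level, and how far does the number differ from level to level? 

Unless something else is named, barriers are counted from the separated molecules and given in electronic energy, in the gas phase, at B3LYP-D3(BJ)/def2-SVP.

What does each change of level do to the barrier? Take the levels one by one, by functional and then by basis set. To begin with, in electronic energy in the gas phase, the change from B3LYP-D3(BJ)/def2-SVP to M06-2X/6-31G(d)//B3LYP-D3(BJ)/def2-SVP raises the barrier, counted from the separated molecules, by 2.5 kcal/mol. Next in line, in electronic energy in the gas phase, the change from B3LYP-D3(BJ)/def2-SVP to PBE0-D3(BJ)/def2-SVP//B3LYP-D3(BJ)/def2-SVP lowers the barrier, counted from the separated molecules, by 1.6 kcal/mol. With a third functional, in electronic energy in the gas phase, the change from B3LYP-D3(BJ)/def2-SVP to ωB97M-V/def2-TZVP//B3LYP-D3(BJ)/def2-SVP raises the barrier, counted from the separated molecules, by 5.6 kcal/mol. The remaining two levels share one functional and differ in basis set. With the first of these basis sets, in electronic energy in the gas phase, the change from B3LYP-D3(BJ)/def2-SVP to ωB97X-D/6-311+G(d,p)//B3LYP-D3(BJ)/def2-SVP raises the barrier, counted from the separated molecules, by 5.5 kcal/mol. With the second, in electronic energy in the gas phase, the change from B3LYP-D3(BJ)/def2-SVP to ωB97X-D/def2-TZVP//B3LYP-D3(BJ)/def2-SVP raises the barrier, counted from the separated molecules, by 6.7 kcal/mol.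

And the barriers themselves? Level after level on the same structures (the saddle point and the minima on both sides, from B3LYP-D3(BJ)/def2-SVP), the barrier in electronic energy above the separated molecules in the gas phase reads 16.9 kcal/mol at B3LYP-D3(BJ)/def2-SVP, 19.4 kcal/mol at M06-2X/6-31G(d), 15.3 kcal/mol at PBE0-D3(BJ)/def2-SVP, 22.5 kcal/mol at ωB97M-V/def2-TZVP, 22.4 kcal/mol at ωB97X-D/6-311+G(d,p) and 23.6 kcal/mol at ωB97X-D/def2-TZVP.

Now you can turn to the whole step, from one side of the arrow to the other. The calculation starts you off with a -33.5 kcal/mol reaction energy at B3LYP-D3(BJ)/def2-SVP in the gas phase, in electronic energy, between the separate, relaxed molecules of the two sides. The single points then give you a -39.2 kcal/mol reaction energy at M06-2X/6-31G(d)//B3LYP-D3(BJ)/def2-SVP in the gas phase, in electronic energy, between the separate, relaxed molecules of the two sides, and next a -42.2 kcal/mol reaction energy at PBE0-D3(BJ)/def2-SVP//B3LYP-D3(BJ)/def2-SVP in the gas phase, in electronic energy, between the separate, relaxed molecules of the two sides. In the same order of levels come a -33.9 kcal/mol reaction energy at ωB97M-V/def2-TZVP//B3LYP-D3(BJ)/def2-SVP in the gas phase, in electronic energy, between the separate, relaxed molecules of the two sides and a -33.8 kcal/mol reaction energy at ωB97X-D/6-311+G(d,p)//B3LYP-D3(BJ)/def2-SVP in the gas phase, in electronic energy, between the separate, relaxed molecules of the two sides. The list closes with a -33.0 kcal/mol reaction energy at ωB97X-D/def2-TZVP//B3LYP-D3(BJ)/def2-SVP in the gas phase, in electronic energy, between the separate, relaxed molecules of the two sides.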